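On the reacting atoms of `C[OH:9].C=[C:5](N)[C:1](=C)C>>C=[C:1](C)[O:9]C.C=[CH:5]N`, the groups can be read directly from the drawing. O9 carries a methyl group and H9. C5 carries an amino group and a methylene end, and C1 carries a methyl group and a methylene end. A single bond, C5-C1, joins these two carbons. H9-C5 and O9-C1 form, while O9-H9 and C5-C1 break. In the products O9 sits on C1, which keeps its methyl group and methylene end, and the former H9 sits on C5, which keeps its amino group and methylene end. The reacting atoms O9, H9, C5 and C1 make up a ring of four atoms at the transition state.

The forecaster reasoned that such a four-centre exchange would be intrinsically costly, since a carbon-carbon bond would have to break outright. The forecaster expected C5 to take up the proton, with the amino group and the methylene end helping H9 across from O9. The forecaster reasoned that protonation at C5 would leave positive character on C1. O9 would then close on C1 as C5-C1 stretched and broke. The forecaster concluded that O9-H9 would therefore change earlier along the path than C5-C1. The forecaster judged that the transition state would be late, since the proton transfer would be advanced by then. The forecaster inferred that the path would run in two stages.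

Unless something else is named, an energy here is an electronic energy at B3LYP-D3(BJ)/def2-SVP in the gas phase, and a barrier is counted from the complex of the two partners. Charges are IAO charges and bond orders are Wiberg bond orders in the IAO basis.

At C1, the bonds to watch are O9-C1 and C5-C1: 50% into the stretch of the path in which the bonds change, the electronic energy at B3LYP-D3(BJ)/def2-SVP in the gas phase stands at 93.2 kcal/mol above the complex of the two partners; H9-C5 is 1.64 Å long (bond order 0.16), O9-C1 is 1.65 Å long (0.60), O9-H9 is 1.05 Å long (0.62), C5-C1 is 2.04 Å long (0.51). How do these two bonds at C1 run along the path? Along the path O9-C1 and C5-C1 change together. As for the sequence of the bond changes, the blind forecast that O9-H9 would change before C5-C1 along the path has the numbers leaning against it: at this point they put C5-C1 ahead, though not by enough on every measure for a firm call. The forecast that the path would run in two stages does not hold: the path has a single stage. Where does the transition state lie? The transition state lies at 53% of the stretch of the path in which the bonds change. Regarding its position, the blind forecast that the transition state would be late does not hold: the four forming and breaking bonds have made 46% of their change in bond order at the transition state, on average: by that measure (under 40% early, over 60% late) it is central; where it lies on the way, in per cent of the stretch, is another measure.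

How high is the climb to this point? The climb comes out as a 97.9 kcal/mol barrier in electronic energy above the complex of the two partners at ωB97M-V/def2-TZVP//B3LYP-D3(BJ)/def2-SVP in the gas phase. The path itself has a 94.4 kcal/mol barrier in electronic energy above the complex of the two partners at B3LYP-D3(BJ)/def2-SVP in the gas phase. On that value, the blind forecast of 55.0 kcal/mol for the barrier in electronic energy above the complex of the two partners at B3LYP-D3(BJ)/def2-SVP in the gas phase lies 39.4 kcal/mol under the calculated value.

The new bonds H9-C5 and O9-C1 come into view at the next point: 97% into the stretch of the path in which the bonds change, the electronic energy at B3LYP-D3(BJ)/def2-SVP in the gas phase stands at 33.6 kcal/mol above the complex of the two partners; H9-C5 is 1.06 Å long (bond order 0.86), O9-C1 is 1.40 Å long (1.00), O9-H9 is 1.65 Å long (0.04), C5-C1 is 2.45 Å long (0.03). The point at 97% of that stretch is not the path's end: its energy stands 30.5 kcal/mol above the minimum at the product end of the path. The calculation gives a reaction energy in electronic energy between the minima at the two ends of the path at B3LYP-D3(BJ)/def2-SVP in the gas phase that comes to 3.1 kcal/mol.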